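Start with the atoms that will react, because you can read a lot straight off the drawing. In `[CH:9]#[N+:3][NH-:2]` the chain runs C9, N3, N2. C9 carries one hydrogen and a triple bond to N3, N3 has a formal positive charge, and N2 has a formal negative charge and one hydrogen. In `CC[CH:5]=[C:6](C)C` the double bond joins C5 and C6. C5 bears a hydrogen and an ethyl group, while C6 bears two methyl groups.

How can these two partners join? Each end of the three-atom chain must find one carbon of the double bond, and that leaves two pairings. The methyl-bearing carbon at carbon path is `[CH:9]#[N+:3][NH-:2].CC[CH:5]=[C:6](C)C>>CC[C@H:5]1[NH:2][N:3]=[CH:9][C:6]1(C)C`: C9-C6 and N2-C5 form, and the product is `CC[C@H]1NN=CC1(C)C`. The methyl-bearing carbon at nitrogen path is `[CH:9]#[N+:3][NH-:2].CC[CH:5]=[C:6](C)C>>CC[C@@H:5]1[CH:9]=[N:3][NH:2][C:6]1(C)C`: C9-C5 and N2-C6 form, and the product is `CC[C@@H:5]1[CH:9]=[N:3][NH:2][C:6]1(C)C`. Both products hold a ring of five atoms. In each of them C5-C6 drops to a single bond, and the triple bond drawn between C9 and N3 ends as a double bond.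

Which pairing would you pick from the structures alone? The forecaster reasoned that C9 would carry the larger frontier orbital coefficient and be the more reactive end of the three-atom chain. The forecaster reasoned that the occupied frontier orbital of the alkene would be largest on C5, because the two methyl groups on C6 would push density toward that end. It argued that C9 should therefore pair with C5 and N2 with C6. It reasoned that the two methyl groups on C6 would also sit better opposite N2 than opposite C9. The forecaster expected that the methyl-bearing carbon at nitrogen path would have the lower barrier.

The level is ωB97M-V/def2-TZVP//B3LYP-D3(BJ)/def2-SVP in the gas phase, the energies are given in electronic energy and a barrier is counted from the separated molecules, unless something else is named. The blind forecast that the methyl-bearing carbon at nitrogen path would have the lower barrier does not hold: the barrier in electronic energy above the separated molecules at ωB97M-V/def2-TZVP//B3LYP-D3(BJ)/def2-SVP in the gas phase on the methyl-bearing carbon at carbon path, 10.4 kcal/mol, and that on the methyl-bearing carbon at nitrogen path, 9.9 kcal/mol, are about the same.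

How wide is the gap between the two? The barrier in electronic energy above the separated molecules at ωB97M-V/def2-TZVP//B3LYP-D3(BJ)/def2-SVP in the gas phase of the methyl-bearing carbon at nitrogen path and that of the methyl-bearing carbon at carbon path lie 0.5 kcal/mol apart, which counts as about the same. Can you pick one path from these two barriers? The methyl-bearing carbon at nitrogen path and the methyl-bearing carbon at carbon path lie too close to name a winner.

What about the other end of the reaction, the two finished rings? The reaction energy in electronic energy between the separate, relaxed molecules of the two sides at ωB97M-V/def2-TZVP//B3LYP-D3(BJ)/def2-SVP in the gas phase on the methyl-bearing carbon at carbon path, -68.1 kcal/mol, and that on the methyl-bearing carbon at nitrogen path, -68.6 kcal/mol, are about the same.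

Now go back to the transition states, where the reacting atoms form a ring of five atoms on each path. You need a yardstick for what you see there: the bond orders are of Wiberg's kind, in the IAO basis and the charges are IAO charges, at B3LYP-D3(BJ)/def2-SVP. Where on the way from the partners to the ring do these structures stand? The transition state is early in both paths. And what of the new bonds and the two ends of the three-atom chain? The two paths are about the same in the mean share of their change in bond order that the two forming bonds have made, the charge on C9 and the charge on N2, all at the transition state.

Turn now to C5 and C6, the two atoms that swap partners between the paths. The calculation has C5 with a charge of -0.12 e at the transition state of the methyl-bearing carbon at carbon path beside C6 with a charge of 0.01 e. On the other path you find C5 with a charge of -0.15 e at the transition state of the methyl-bearing carbon at nitrogen path beside C6 with a charge of 0.05 e.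

How evenly do the two new bonds grow on each path? The synchronicity at the transition state of the methyl-bearing carbon at carbon path, 0.86, is larger than that at the transition state of the methyl-bearing carbon at nitrogen path, 0.78.

And what do the barriers look like at the level used for the geometries? The barrier in electronic energy above the separated molecules at B3LYP-D3(BJ)/def2-SVP in the gas phase on the methyl-bearing carbon at carbon path, 7.2 kcal/mol, and that on the methyl-bearing carbon at nitrogen path, 6.3 kcal/mol, are about the same.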